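A: The step as drawn: `[nH]1cc(-c2cccnc2)nc1N(c1c(C)ccc(NC(c2ccncc2)=O)c1)[C:4](=[O:7])[O:1][C:6](C)(C)[CH3:2]>>c1c(ccc(C)c1N([C:4](=[O:1])[OH:7])c1nc(-c2cnccc2)c[nH]1)NC(=O)c1ccncc1.[C:6](=[CH2:2])(C)C`. The forecaster pictured the carbonyl oxygen O7 as an internal base for H2.

B: Would everything happen in one act?

A: The forecaster reasoned that the bonds would change in one concerted, cyclic act. It expected O1-C6 to stretch ahead of the proton transfer. The tert-butyl part should then resemble a tertiary carbocation paired with a carbamate anion, and the negatively charged O7 would pluck the proton from a methyl group.

B: What would that mean for the height of the climb?

A: The forecaster reasoned that the tertiary centre would stabilise this charge separation. It assumed no support for that separation in the gas phase.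

B: And the nitrogen?

A: The forecaster argued that the nitrogen lone pair would raise the electron density on O7. It reasoned that the aryl and electron-poor imidazolyl rings would reduce that donation. It concluded that a slightly better leaving group and a slightly weaker base at O7 would largely offset each other. The forecaster inferred one value for the barrier from these points.

B: What would the geometry look like?

A: The forecaster expected O1-C6 to be heavily stretched at the saddle point. H2 should sit roughly between C2 and O7 and somewhat closer to carbon.

B: Before any number, what do the drawn structures fix?

A: O7-H2 forms, while O1-C6 and C2-H2 break. C4-O7 becomes a single bond. C4-O1 turns into a double bond, and C6-C2 rises to a double bond as well.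

B: Now the calculation. What is the step called, and what stands behind the numbers?

A: The reaction is a loss of isobutene from a tert-butyl carbamate. The origin of both geometries and energies is the neural network potential OrbMol v2. The potential was trained to match ωB97M-V/def2-TZVPD. A small network taught on like steps at the potential's target DFT level adjusted the electronic energies and left the geometries unchanged. Barriers start from the minimum at the start of the path, as gas-phase electronic energy.

B: How high is the climb?

A: The step carries a barrier of 41.6 kcal/mol. The blind forecast of 39.0 kcal/mol for the barrier turned out 2.6 kcal/mol too low. A single starting conformer lies behind the barrier.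

B: And the balance between the two sides?

A: The computation shows a 15.4 kcal/mol reaction energy, between the minima at either end, with the products together as one complex.

B: Take O1-C6 next.

A: The optimised structures give O1-C6 of length 1.47 Å at the reactant end of the path and O1-C6 at 2.26 Å in the transition structure. The guess of 2.35 Å for O1-C6 came out 0.09 Å too long.

B: Which measure of bonding comes next?

A: The Wiberg bond orders were computed with GFN2-xTB. For the bonds being broken, the saddle point shows O1-C6 with a bond order of 0.15 in the transition state and C2-H2 with a bond order of 0.54. The bond being made shows O7-H2 with a bond order of 0.27. The carbonyl carbon carries C4-O7 with a bond order of 1.32 and C4-O1 with a bond order of 1.47. On the isobutene side stands C6-C2 with a bond order of 1.37.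

B: Where is the hydrogen?

A: On the oxygen side, the computed structures have an O7-H2 length of 1.42 Å at the saddle and O7-H2 at 0.98 Å at the product end of the path. On the carbon side, they have C2-H2 measuring 1.09 Å at the path's start and C2-H2 at 1.25 Å in the transition state. The forecast of 1.30 Å for C2-H2 ended up 0.05 Å too long. The electronic energies include no zero-point energy, while a hydrogen moves in this step. The drawing leaves out a hydrogen bond from a hydrogen on nitrogen to O7, present at all three points.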